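A: Take the ring at the saddle point of this step, `CS[C:2](=[S:4])[O:6][CH2:5]/[CH:8]=[CH:1]/c1ccco1>>CS[C:2]([S:4][C@@H:1](c1ccco1)[CH:8]=[CH2:5])=[O:6]`: six reacting atoms, S4, C2, O6, C5, C8 and C1, in a boat.

B: Walk me round it, starting with the structures as drawn.

A: On the left, C2 carries the methylthio group, is double-bonded to S4 and singly bonded to O6. O6 holds the methylene carbon C5, then comes C8, double-bonded to C1, and C1 bears the furan ring. On the right, S4 is bonded to C1, and C1 keeps the furan ring.

B: Then which bonds have to change?

A: S4-C1 forms and O6-C5 breaks. C2-O6 rises to a double bond while S4-C2 drops to a single bond. C5-C8 rises to a double bond while C8-C1 drops to a single bond. As drawn, from left to right, this step is a [3,3] rearrangement of an O-allylic thiono compound to the S-allylic thiolo compound, drawn as one step.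

B: Where do the structures come from?

A: The saddle point and the minima on both sides were optimised at B3LYP-D3(BJ)/def2-SVP. Every other level is a single point on those structures.

B: Two things are open, then. How high is the barrier, and how far does its number differ from level to level?

A: First the convention. Unless something else is named, barriers are counted from the reactant at its lowest located minimum and given in electronic energy, in the gas phase, at B3LYP-D3(BJ)/def2-SVP.

B: Give me the shifts. What does the next functional on that basis set do?

A: With B3LYP-D3(BJ)/def2-SVP as the reference, PBE0-D3(BJ)/def2-SVP//B3LYP-D3(BJ)/def2-SVP gives a barrier, counted from the reactant at its lowest located minimum, that is 4.1 kcal/mol higher, in electronic energy in the gas phase.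

B: And the third functional on that basis set?

A: With B3LYP-D3(BJ)/def2-SVP as the reference, ωB97X-D/def2-SVP//B3LYP-D3(BJ)/def2-SVP gives a barrier, counted from the reactant at its lowest located minimum, that is 7.9 kcal/mol higher, in electronic energy in the gas phase.

B: What about the level with the other basis set?

A: With B3LYP-D3(BJ)/def2-SVP as the reference, ωB97M-V/def2-TZVP//B3LYP-D3(BJ)/def2-SVP gives a barrier, counted from the reactant at its lowest located minimum, that is 6.5 kcal/mol higher, in electronic energy in the gas phase.

B: Now the barriers themselves, in that order, starting from the level of the geometry.

A: The step has a 23.6 kcal/mol barrier in electronic energy above the reactant at its lowest located minimum at B3LYP-D3(BJ)/def2-SVP in the gas phase. Next comes a 27.7 kcal/mol barrier in electronic energy above the reactant at its lowest located minimum at PBE0-D3(BJ)/def2-SVP//B3LYP-D3(BJ)/def2-SVP in the gas phase. The third entry is a 31.5 kcal/mol barrier in electronic energy above the reactant at its lowest located minimum at ωB97X-D/def2-SVP//B3LYP-D3(BJ)/def2-SVP in the gas phase. The calculation closes the series with a 30.1 kcal/mol barrier in electronic energy above the reactant at its lowest located minimum at ωB97M-V/def2-TZVP//B3LYP-D3(BJ)/def2-SVP in the gas phase.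

B: And how do the two ends of the step stand against each other?

A: The step has a reaction energy that comes to -4.5 kcal/mol in electronic energy between the reactant and the product, each at its lowest located minimum at B3LYP-D3(BJ)/def2-SVP in the gas phase. Next comes a reaction energy that comes to -4.6 kcal/mol in electronic energy between the reactant and the product, each at its lowest located minimum at PBE0-D3(BJ)/def2-SVP//B3LYP-D3(BJ)/def2-SVP in the gas phase. The third entry is a reaction energy that comes to -5.2 kcal/mol in electronic energy between the reactant and the product, each at its lowest located minimum at ωB97X-D/def2-SVP//B3LYP-D3(BJ)/def2-SVP in the gas phase. The series closes with a reaction energy that comes to -7.6 kcal/mol in electronic energy between the reactant and the product, each at its lowest located minimum at ωB97M-V/def2-TZVP//B3LYP-D3(BJ)/def2-SVP in the gas phase.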